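`CO[C:7]1=[C:1](C)[CH2:3][S:6](=O)(=O)[CH2:8]1>>CO[C:7]([C:1](C)=[CH2:3])=[CH2:8].O=[S:6]=O`

`COC(OC)[C:7]1=[C:1](C)[CH2:3][S:6](=O)(=O)[CH2:8]1>>COC(OC)[C:7]([C:1](C)=[CH2:3])=[CH2:8].O=[S:6]=O`

The two reactions drawn here belong to one class: read from left to right, each is a cheletropic loss of sulfur dioxide from a 3-sulfolene to a diene.

What stays the same in both reactions is the ring and what happens to it. The methoxy member and the dimethoxymethyl member each start from a five-membered ring of four carbons and one sulfur. In that ring C7 and C1 share the double bond, C1 carries a methyl group, C3 and C8 are the two methylene carbons, and S6 links those two and carries two oxygens. Two bonds break, C3-S6 and C8-S6, and no new bond forms between atoms that were apart. C3-C1 rises to a double bond, C7-C8 rises to a double bond, and C1-C7 drops to a single bond. S6 leaves with its two oxygens as sulfur dioxide, and the four carbons remain as an open diene with methylene ends at C3 and C8.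

One group is changed, and it sits on C7. The methoxy member has a methoxy group there, attached through oxygen. The dimethoxymethyl member has a carbon bearing two methoxy groups, attached through that carbon. C7 has no bond to S6, and it stands next to C8, whose bond to S6 breaks. The group stays on C7 in the diene.

Both levels use one set of geometries, optimised at B3LYP-D3(BJ)/def2-SVP; no lower barrier is named where the two lie within 1.0 kcal/mol; a barrier means, for both members, the height above the reactant at its lowest located minimum; the numbers compared are electronic energies in the gas phase.

The methoxy member comes to a barrier of 17.9 kcal/mol at B3LYP-D3(BJ)/def2-SVP, the dimethoxymethyl member to one of 19.6 kcal/mol: the methoxy member has the lower barrier, by 1.7 kcal/mol.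

At B3LYP-D3(BJ)/def2-TZVP the barrier is 23.3 kcal/mol for the methoxy member and 25.2 kcal/mol for the dimethoxymethyl member; between the two lies a gap of 1.9 kcal/mol, the methoxy member being the lower.

From B3LYP-D3(BJ)/def2-SVP to B3LYP-D3(BJ)/def2-TZVP the methoxy member's barrier moves by +5.4 kcal/mol and the dimethoxymethyl member's by +5.6 kcal/mol: the gap (the dimethoxymethyl member's barrier less the methoxy member's) goes from +1.7 kcal/mol to +1.9 kcal/mol and so moves by 0.2 kcal/mol.

Among 438 counted pairs that 294 reactions of the class form, the same change of level moves a barrier by 4.9 kcal/mol in the median and a pair's gap by 0.5 kcal/mol, sizes without sign; eight of ten gaps move by 1.2 kcal/mol or less; where the gap is called at B3LYP-D3(BJ)/def2-SVP, in 266 pairs, the order holds at B3LYP-D3(BJ)/def2-TZVP in 223, turns in none and is too close to call in 43; this pair is among those counted.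

Should a further pair of this class come up, take the gap at B3LYP-D3(BJ)/def2-SVP as the estimate of the gap at B3LYP-D3(BJ)/def2-TZVP, usually to within 1.2 kcal/mol; a barrier by itself moves by 4.9 kcal/mol in the median, at least twice as far as a gap (0.5 kcal/mol); what is counted is what the change of level does to a pair's gap, not the error of either level.

This pair's gap moves by 0.2 kcal/mol, within the allowance of 1.2 kcal/mol; and the order stands: the lower barrier is the methoxy member's at B3LYP-D3(BJ)/def2-SVP and at B3LYP-D3(BJ)/def2-TZVP.

How often such an estimate holds was counted on some computed cases of the class; for further cases it may hold less often.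

The barriers are better taken from ωB97M-V/def2-TZVP, which on the same geometries gives 31.4 kcal/mol for the methoxy member and 34.1 kcal/mol for the dimethoxymethyl member.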